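On first seeing the two structures, the forecaster thought of a cycloaddition in which a three-atom unit adds across a double bond and closes a ring in one act. The drawn structures allow that reading. The whole change is `CC(=O)[C:2]#[N+:6][O-:3].CN(C)[CH:4]=[CH2:8]>>CC(=O)[C:2]1=[N:6][O:3][CH2:8][C@@H:4]1N(C)C`. As to names, partner A is `CC(=O)[C:2]#[N+:6][O-:3]`, which bears C2, O3 and N6, and partner B is `[CH2:8]=[CH:4]N(C)C`, which bears C4 and C8. In partner A the acetyl group sits on C2, and C2 is joined to N6, which in turn carries O3. In partner B the dimethylamino group sits on C4, and C8 is the methylene end of the double bond. Two new bonds are needed: C2-C4 forms, and O3-C8 forms. The ring of the product `CC(=O)[C:2]1=[N:6][O:3][CH2:8][C@@H:4]1N(C)C` then contains C2, N6, O3, C8 and C4.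

The forecaster reasoned that nothing is given up here beyond pi character, so the step should release energy and the transition state should lie on the reactant side. It reasoned further that the acetyl group should make the three-atom unit poor in electrons, and that the dimethylamino group should push electron density toward the methylene end. The forecaster judged that the natural polar pairing would join that methylene end to the carbon of the three-atom unit, whereas the orientation asked about would join it to the oxygen. The forecaster concluded that some stabilisation by charge transfer would therefore be lost, and that the barrier should stand above that of the other orientation. It expected the climb to stay moderate all the same, because both partners should remain reactive toward each other. On the geometry, the forecaster assumed that the carbon-carbon contact would be the tighter of the two, with the carbon-oxygen contact expected to be somewhat longer. Both separations were expected to be long against the final single bonds, and from that the forecaster inferred an early transition state.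

Now to the calculation, beginning with the geometry. At the saddle point the reacting atoms form a ring of five atoms, and the path has a single stage. The optimised structure has a C2-C4 distance of 2.15 Å at the transition state, against a C2-C4 distance of 1.53 Å at the product end of the path. The blind forecast of 2.15 Å for C2-C4 at the transition state was exactly right, which counts as a hit. The second contact appears with an O3-C8 distance of 2.39 Å, to be set beside an O3-C8 distance of 1.45 Å at the product end of the path. For this carbon-oxygen separation, the blind forecast of 2.25 Å for O3-C8 at the transition state was 0.14 Å too short, which counts as a hit.

How far have the bonds themselves changed at that point? A convention is needed here: the bond orders are of Wiberg's kind, in the IAO basis and the charges are IAO charges, at B3LYP-D3(BJ)/def2-SVP. By this count, C2-C4 stands at 33% of its change in bond order at the transition state, and O3-C8 stands at 24% of its change in bond order. In addition, on average the two forming bonds stand at 28% of their change in bond order. The bonds inside the two partners are described by a C2-N6 bond order of 1.93, a C4-C8 bond order of 1.49 and an N6-O3 bond order of 1.44. The overall measure is a synchronicity of 0.85 at the transition state. Regarding the place of the saddle point along the path, the blind forecast that the transition state would be early holds: this is an early transition state.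

Charge moves between the molecules as well: partner A has taken up 0.20 e of charge at the transition state, and partner B has given up 0.20 e of charge at the transition state. The frontier orbitals give the background, since the gap from the HOMO of partner B to the LUMO of partner A at B3LYP-D3(BJ)/def2-SVP, 3.0 eV, is smaller than the gap from the HOMO of partner A to the LUMO of partner B at B3LYP-D3(BJ)/def2-SVP, 8.7 eV.

The remaining question is how high the climb is. The convention for energies comes here: unless something else is named, an energy here is an electronic energy at ωB97M-V/def2-TZVP on geometries from B3LYP-D3(BJ)/def2-SVP in the gas phase, and a barrier is counted from the separated molecules. The ring closure comes with a reaction energy of -47.7 kcal/mol in electronic energy between the separate, relaxed molecules of the two sides at ωB97M-V/def2-TZVP//B3LYP-D3(BJ)/def2-SVP in the gas phase. A decomposition is available at the level of the geometries, where the 26.9 kcal/mol of electronic energy to distort partner A, the 4.8 kcal/mol of electronic energy to distort partner B and the electronic interaction energy of -23.5 kcal/mol between them add up to the barrier of 8.2 kcal/mol in electronic energy above the separated molecules at B3LYP-D3(BJ)/def2-SVP in the gas phase. Within that decomposition, the electronic distortion energy of partner A at B3LYP-D3(BJ)/def2-SVP in the gas phase, 26.9 kcal/mol, is larger than that of partner B, 4.8 kcal/mol. With the single-point treatment the calculation arrives at a 13.6 kcal/mol barrier in electronic energy above the separated molecules at ωB97M-V/def2-TZVP//B3LYP-D3(BJ)/def2-SVP in the gas phase. On this height, the blind forecast of 11.0 kcal/mol for the barrier in electronic energy above the separated molecules at ωB97M-V/def2-TZVP//B3LYP-D3(BJ)/def2-SVP in the gas phase was 2.6 kcal/mol too low.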